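Notes to self, bonds come before anything else. The reactants are `O[CH:6]=[O:9]` and `[CH3:4][CH2:2][OH:1]`. In channel 2, `O[CH:6]=[O:9].[CH3:4][CH2:2][OH:1]>>[CH2:4]=[CH2:2].O[CH:6]([OH:9])[OH:1]`, O1-C6 and H4-O9 form, C4-H4 and C2-O1 break, C6-O9 drops to a single bond and C2-C4 rises to a double bond. Channel 1 is `O[CH:6]=[O:9].C[CH2:2][OH:1]>>C[CH2:2][O:9][CH:6](O)[OH:1]`: O1-C6 and C2-O9 form, C2-O1 breaks and C6-O9 drops to a single bond. Shared by both channels: O1-C6 forms, C2-O1 breaks, C6-O9 drops to a single bond. The fork is at O9. On channel 1, O9 bonds to C2; on channel 2, O9 bonds to H4, the hydrogen that C4 carries in the reactant.

Now the product side. In both channels C6 carries three oxygens in the product. Channel 1 has one product, `C[CH2:2][O:9][CH:6](O)[OH:1]`, with the ethyl group on O9. Channel 2 has two, `OC(O)O` and `[CH2:4]=[CH2:2]`, and C2 and C4 are the two carbons of the second. The reacting atoms form a ring of four atoms at the transition state of channel 1 and a ring of six atoms at the transition state of channel 2.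

A convention to keep in mind: bond orders are Wiberg bond orders in the IAO basis, at B3LYP-D3(BJ)/def2-SVP on the data set's geometries. Open questions for me: how long are the changing bonds at each saddle point, how far has each come, and what barrier does each channel have?

Channel 1 now. Its ring runs through O1, C6, O9 and C2. The saddle point has lengths of 1.56 Å for O1-C6 and 2.28 Å for C2-O9 and 2.17 Å for C2-O1 at the transition state of channel 1. How far has each of these three come? O1-C6 has made 72% of its change in bond order, C2-O9 has made 35% of its change in bond order, and C2-O1 has made 64% of its change in bond order.

Channel 2 next. Its ring runs through O1, C6, O9, H4, C4 and C2. Here the saddle point has lengths of 1.65 Å for O1-C6 and 1.34 Å for H4-O9 and 1.30 Å for C4-H4 and 1.95 Å for C2-O1 at the transition state of channel 2. Around O1: O1-C6 has made 64% of its change in bond order, and C2-O1 has made 56% of its change in bond order. Around H4: C4-H4 has made 47% of its change in bond order, and H4-O9 has made 40% of its change in bond order.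

Now the energies. The energies are the RGD1 data set's own, at B3LYP-D3/TZVP; the set assigned each saddle point to its reaction with a trained classifier and reports no path followed from any of them at a DFT level; bond orders and charges are ours, at B3LYP-D3(BJ)/def2-SVP on the data set's geometries. The convention for them: energies are given in electronic energy at B3LYP-D3/TZVP in the gas phase, unless something else is named, and a barrier is counted from the separate reactants, each as the data set optimised it on its own. How high is each barrier? In the calculation, going from channel 1 to channel 2 lowers the barrier in electronic energy at B3LYP-D3/TZVP in the gas phase (above the separate reactants, each as the data set optimised it on its own) by 9.6 kcal/mol, from 64.5 kcal/mol to 54.9 kcal/mol. No winner is named among these channels: the data set holds further channels from this reactant that are not told here. And the energy between the two sides of each reaction? The reaction energy in electronic energy at B3LYP-D3/TZVP in the gas phase (between the molecules of the two sides, each as the data set optimised it on its own) on channel 1, -3.7 kcal/mol, is lower than that on channel 2, 13.5 kcal/mol.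

What sets the two saddle points apart? Take O1-C6, the bond that both channels form. O1-C6 at the transition state of channel 2, 1.65 Å, is longer than that bond at the transition state of channel 1, 1.56 Å. On how far it has come, the share of its change in bond order that O1-C6 has made at the transition state of channel 1, 72%, is larger than that at the transition state of channel 2, 64%. Then C2-O9, the bond that channel 1 alone forms: at the transition state of channel 1, C2-O9 is less advanced than O1-C6, and at the transition state of channel 1, C2-O1 is further along than C2-O9. Where does each saddle point stand between its two sides? The transition state is central in both channels. Does the O1-C6 distance at the transition state go along with the barrier here? In this pair the lower barrier in electronic energy at B3LYP-D3/TZVP in the gas phase goes with the longer O1-C6 distance at the transition state.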